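The question is which bonds change in the step `[H]/N=[CH:2]\[C:8](=C)/[CH:9]=[CH:1]\C>>[H]/N=[CH:2]\[C@H:1](C)[CH:9]=[C:8]=C` and where its barrier stands in its class. By its class are meant the steps of two public data sets, computed anew, that share its pattern of bonds formed, broken and changed in order between the same elements. As drawn, C8 carries three groups: a terminal methylene joined to it by a double bond, the imine carbon C2, and C9. C8 itself bears no hydrogen. C2 bears one hydrogen and is double-bonded to a nitrogen that also bears one hydrogen. C9 bears one hydrogen and is double-bonded to C1, and C1 bears one hydrogen and a methyl group. The reactant is an open chain and a diene: its two carbon-carbon double bonds are joined through C8-C9, and the imine group stands on C8, the inner carbon of the methylene end. Neither structure has a ring or a formal charge as drawn, and the two are isomers. The step takes the imine group off C8 and places it on C1, at the other end of the three-carbon unit C8, C9, C1. C2-C1 forms and C8-C2 breaks. C8-C9 rises to a double bond and C9-C1 drops to a single bond. The carbon-nitrogen double bond stands on neither side of this list of changes, and no hydrogen changes its place. At the saddle point the reacting atoms C1, C2, C8 and C9 form a ring of four atoms. The product is an allene: C8 now has double bonds to C9 and to the terminal methylene, and C1 is a stereocentre bearing hydrogen, the methyl group, C2 and C9. Counted from the minimum at the reactant end of the path: electronic energies, gas phase, geometries from B3LYP-D3(BJ)/def2-SVP throughout. +2.9 kcal/mol: by so much this step's barrier moves from M06-2X/def2-TZVP, 91.3 kcal/mol, to ωB97M-V/def2-TZVP, 94.2 kcal/mol. Of its class 808 steps are computed alike: for them that move has a median of +0.4 kcal/mol, and eight of ten lie between -1.1 kcal/mol and +2.2 kcal/mol: this step lies over the upper end of that span. A small median move, +0.4 kcal/mol: what counts on a next step of this class computed alike is the allowance, 1.8 kcal/mol around the barrier at M06-2X/def2-TZVP with the median added: it held in eight of ten or more of these steps. For this step the sum did not come within the allowance: 91.7 kcal/mol, 2.5 kcal/mol from its barrier at ωB97M-V/def2-TZVP; without the median added the miss is 2.9 kcal/mol; this step is one of the 808 steps counted.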